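`O=[C:4]1[NH:2][CH:3](O)[CH2:5]1`

Two bonds break in this reaction, C3-C5 and N2-C4, and the review of the case begins with a question: which other reactions change the same bonds, and what can be learned from them before the case itself is treated? The reactant `O=[C:4]1[NH:2][CH:3](O)[CH2:5]1` is a ring of four atoms as drawn, made up of N2, C3, C5 and C4. C4 carries an exocyclic oxygen, C3 carries a hydroxyl group, N2 carries one hydrogen, and C5 is a methylene position. The two bonds named lie opposite one another in that ring, so their loss divides the molecule into two fragments. One fragment is `[H]/[N:2]=[CH:3]/O`, in which C3-N2 rises to a double bond. The other is `O=[C:4]=[CH2:5]`, in which C5-C4 rises to a double bond. No atom migrates between the fragments in the drawings, and the reacting atoms form a ring of four atoms at the transition state.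

How high is the climb for such a cleavage? For what comes next, the level is ωB97M-V/def2-TZVP//B3LYP-D3(BJ)/def2-SVP in the gas phase and the energies are given in electronic energy, unless something else is named; a barrier is counted from the minimum at the reactant end of the path. For this reaction the calculation finds a barrier of 58.2 kcal/mol in electronic energy above the minimum at the reactant end of the path at ωB97M-V/def2-TZVP//B3LYP-D3(BJ)/def2-SVP in the gas phase. The two fragments then lie at a reaction energy of 20.3 kcal/mol in electronic energy between the minima at the two ends of the path at ωB97M-V/def2-TZVP//B3LYP-D3(BJ)/def2-SVP in the gas phase.

What could have been said about that climb from related reactions alone? The members of the class share this much: C3-C5 and N2-C4 break, and C5-C4 and C3-N2 change their bond order, from one reactant molecule, in the RGD1 data set, computed anew at B3LYP-D3(BJ)/def2-SVP. Nothing else is shared by rule. The numbers of the class are counted over the 40 reactions of this class from the RGD1 data set that we have computed anew, each with a path of our own that joins its two ends. Over that set the anchor is a median barrier of the class of 51.0 kcal/mol in electronic energy above the minimum at the reactant end of the path. Toward the bottom of the distribution stands a 10th-percentile barrier of the class of 37.8 kcal/mol. These are statistics of a set, and the median is not this reaction's barrier. Applied to the present case, the class card's estimate of 50.1 kcal/mol for the barrier in electronic energy above the minimum at the reactant end of the path at ωB97M-V/def2-TZVP//B3LYP-D3(BJ)/def2-SVP in the gas phase, made without this reaction, came out 8.1 kcal/mol too low. How reliable is such a procedure across the set itself? The test by omission yields a mean absolute error of 11.5 kcal/mol for the card's own estimate of the barrier in electronic energy (the median of the other members), each member left out in turn, and for 5% of the members the left-out estimate lies within two kcal/mol of the calculated barrier.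

The geometry of the saddle point can be questioned in the same way. Where do the two breaking bonds stand in the set? The distribution includes a 10th-percentile C3-C5 length of 1.69 Å at the transition states of the class. For the other bond it has a median N2-C4 length of 2.20 Å and a 10th-percentile N2-C4 length of 1.61 Å. The optimised saddle point of this reaction has lengths of 2.52 Å for C3-C5 and 1.68 Å for N2-C4 at the transition state. For the carbon-carbon bond, the class card's estimate of 1.85 Å for C3-C5 at the transition state, made without this reaction, came out 0.67 Å too short. For the nitrogen-carbon bond, the class card's estimate of 2.26 Å for N2-C4 at the transition state, made without this reaction, came out 0.58 Å too long. Which of the two cleavages has come further at that point, and where on the path does it lie? For the wording of progress, bond orders are Wiberg bond orders in the IAO basis, at B3LYP-D3(BJ)/def2-SVP. By that count, at the transition state, C3-C5 is further along than N2-C4, and this is a late transition state.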